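The trifluoromethyl member: `O=c1o[cH:4][cH:3][cH:6][c:5]1C(F)(F)F.FC(F)[C:7]#[CH:1]>>O=C1O[C@H:4]2[CH:3]=[CH:6][C@:5]1(C(F)(F)F)[CH:1]=[C:7]2C(F)F`

The trimethylsilyl member: `C[Si](C)(C)[c:5]1c(=O)o[cH:4][cH:3][cH:6]1.FC(F)[C:7]#[CH:1]>>C[Si](C)(C)[C@:5]12C(=O)O[C@H:4]([CH:3]=[CH:6]1)[C:7](C(F)F)=[CH:1]2`

Read from left to right, both reactions drawn here are of one class: each is a Diels-Alder reaction of a 2-pyrone with an alkyne.

The one change between the two structures is the group on C5: a trifluoromethyl group in the trifluoromethyl member, a trimethylsilyl group in the trimethylsilyl member. Everything else is drawn alike. In each member the ring partner is a pyrone, a six-membered ring of five carbons and one oxygen, with a carbonyl carbon joined to the ring oxygen. Going round from that oxygen, the ring runs through C4, C3, C6 and C5 and back to the carbonyl carbon, with a hydrogen on each of C4, C3 and C6. The other partner is the same alkyne in both members: C1 carries a hydrogen and C7 carries a difluoromethyl group.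

Two bonds form, C5-C1 and C4-C7, and no bond breaks. C6-C3 rises to a double bond, while C5-C6 and C3-C4 each drop to a single bond. C1-C7, the triple bond of the alkyne, is a double bond in the product. The changed group sits directly on a reacting atom, as C5 is one end of the new bond C5-C1.

Each product is a bridged bicycle with C4 and C5 as its bridgeheads. Three bridges join them: C3 and C6 with their double bond, C7 and C1 with theirs, and the ring oxygen with the carbonyl carbon. The changed group stays on the bridgehead C5, and the difluoromethyl group stays on C7.

The geometries come from B3LYP-D3(BJ)/def2-SVP for both levels; at 1.0 kcal/mol or less a gap counts as too close to call; the two barriers have one kind of zero: the separated molecules; the kind of energy and the medium stay the same throughout: electronic energy, in the gas phase.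

At B3LYP/def2-SVP, the trifluoromethyl member has a barrier of 23.8 kcal/mol and the trimethylsilyl member one of 25.8 kcal/mol; the gap is 2.0 kcal/mol, and the lower barrier is the trifluoromethyl member's.

For the trifluoromethyl member the barrier at B3LYP-D3(BJ)/def2-SVP is 14.9 kcal/mol, for the trimethylsilyl member it is 15.6 kcal/mol; with 0.7 kcal/mol between the two, the barriers are too close to call.

Going from B3LYP/def2-SVP to B3LYP-D3(BJ)/def2-SVP, the barrier of the trifluoromethyl member moves by -8.9 kcal/mol, that of the trimethylsilyl member by -10.2 kcal/mol: the gap (the trimethylsilyl member's barrier less the trifluoromethyl member's) goes from +2.0 kcal/mol to +0.7 kcal/mol and so moves by 1.3 kcal/mol.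

Across 533 counted pairs of 315 reactions in this class, a single barrier moves by a median of 9.3 kcal/mol, the gap of a pair by a median of 0.9 kcal/mol, signs left aside; eight of ten gaps keep within 2.0 kcal/mol; among the 329 pairs with a called gap at B3LYP/def2-SVP the order is the same at B3LYP-D3(BJ)/def2-SVP for 238, the other way round for 6 and too close to call for 85; this pair is one of those counted.

Should a further pair of this class come up, the gap at B3LYP-D3(BJ)/def2-SVP is usually found within 2.0 kcal/mol of the gap at B3LYP/def2-SVP; a single barrier is another matter: its median move, 9.3 kcal/mol, is at least twice the gap's, 0.9 kcal/mol; these numbers leave aside how near either level comes to the truth.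

This pair's gap moves by 1.3 kcal/mol, within the 2.0 kcal/mol that eight of ten keep; and the order that is called at B3LYP/def2-SVP cannot be called at B3LYP-D3(BJ)/def2-SVP.

How often such an estimate holds was counted on some computed cases of the class; for further cases it may hold less often.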